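The four-membered ring of `CCC[C:7]1=[CH:1][CH2:9][N:2]1C(C)=O` holds N2, C7, C1 and C9. N2 carries the acetyl group, C7 carries the propyl chain and the double bond to C1, and C9 is a methylene carbon bonded to N2. The reaction as drawn is `CCC[C:7]1=[CH:1][CH2:9][N:2]1C(C)=O>>CCC/[C:7]([CH:1]=[CH2:9])=[N:2]\C(C)=O`. The step drawn here, read from left to right, is a ring opening of N-acyl-2-azetines to N-acyl-1-azadienes.

Reading the two sides against each other, N2-C9 breaks and the ring opens. In the drawing, N2-C7 rises to a double bond, C1-C9 rises to a double bond, and C7-C1 drops to a single bond. How long is the breaking bond at the transition state? How far have the other ring bonds moved by then, and where on the path does that point lie? Does N2, the atom bearing the acetyl group, take up charge as the bond opens?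

The charges are IAO charges and the bond orders are of Wiberg's kind, in the IAO basis, at B3LYP-D3(BJ)/def2-SVP. The calculation has N2-C9 measuring 1.48 Å at the reactant end of the path, then N2-C9 measuring 2.06 Å at the transition state. N2-C9 stands at 48% of its change in bond order, and the optimised saddle point shows N2-C9 with a bond order of 0.55. The remaining ring bonds show N2-C7 with a bond order of 1.33, C1-C9 with a bond order of 1.34 and C7-C1 with a bond order of 1.48. The transition state is central, and along the path the bonds change in one stage.

The charge at the breaking bond comes next, with -0.17 e on N2 at the reactant end of the path, then -0.29 e on N2 at the transition state. The other end of that bond has -0.13 e on C9 at the reactant end of the path, then -0.11 e on C9 at the transition state.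

How high is the climb, and where does the step end? The setting, unless another is named: electronic energy with zero-point energy, B3LYP-D3(BJ)/def2-TZVP//B3LYP-D3(BJ)/def2-SVP, the gas phase, with a barrier measured from the reactant at its lowest located minimum. The calculation arrives at a barrier that comes to 31.2 kcal/mol above the reactant at its lowest located minimum, in electronic energy with zero-point energy at B3LYP-D3(BJ)/def2-TZVP//B3LYP-D3(BJ)/def2-SVP in the gas phase. The step closes with a reaction energy of -11.5 kcal/mol between the reactant and the product, each at its lowest located minimum, in electronic energy with zero-point energy at B3LYP-D3(BJ)/def2-TZVP//B3LYP-D3(BJ)/def2-SVP in the gas phase.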